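The bonds to make and break in `C[S@@:3](=[O:7])[C:4]1(c2ccco2)CC[CH2:5]1>>C[S:3][OH:7].c1coc([C:4]2=[CH:5]CC2)c1` are three: H5-O7 forms, H5-C5 breaks and C4-S3 breaks. The step drawn here, read from left to right, is a sulfoxide syn elimination. The reactant is a sulfoxide: S3 carries a methyl group, O7 on a double bond, and C4, and it is drawn with a defined configuration. C4 belongs to a four-membered carbon ring and also bears a furan ring, joined through the furan carbon next to the ring oxygen. C5 is the ring neighbour of C4, a methylene carbon that holds H5 and one other hydrogen; the two remaining ring atoms are methylene carbons as well. H5 passes from C5 to O7, and S3 leaves C4 with its methyl group and O7. Two separate molecules result. One is a sulfenic acid, in which S3 stands between the methyl group and O7, with a single bond to O7 as drawn and the former H5 on O7. The other is a cyclobutene: C5-C4 rises to a double bond inside the four-membered ring, with the furan ring on C4 and one hydrogen on C5. A barrier is counted from the reactant at its lowest located minimum; the barriers told here are electronic energies, all at B3LYP-D3(BJ)/def2-SVP; the geometries are those optimised in the gas phase, and a solvent model enters by single-point energies on them. This step's barrier stands at 24.4 kcal/mol in the gas phase and at 25.1 kcal/mol in a conductor-like polarizable continuum model of toluene, a shift of +0.7 kcal/mol with the change of medium. Looking at all 127 counted steps of this class, the shift of the barrier has +1.1 kcal/mol as its median and +0.4 kcal/mol to +1.6 kcal/mol as the span of eight in ten; this step belongs to those counted and lies within that span. Where a further step of this class comes in, add 1.1 kcal/mol to its barrier in the gas phase to estimate the one in the conductor-like model of toluene, in most cases within 0.7 kcal/mol, the farthest that the span runs from its median; the margin is on the shift alone, not on how true the continuum model is; more than half of the median shift is margin here (0.7 kcal/mol of 1.1 kcal/mol): the direction carries to a further step, the size much less so. For the step at hand, 24.4 kcal/mol plus 1.1 kcal/mol gives 25.5 kcal/mol; the barrier computed in the conductor-like model of toluene is 25.1 kcal/mol, and that leaves 0.4 kcal/mol, inside the margin; with nothing added the gap would be 0.7 kcal/mol.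

How often such an estimate holds was counted on some computed cases of the class; for further cases it may hold less often.

B3LYP-D3(BJ)/def2-SVP puts this step's gas-phase barrier too low: on the same geometries ωB97M-V/def2-TZVP gives 40.0 kcal/mol.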